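`O=[C:6]([CH:1]=[N+:2]=[N-:4])[CH2:5]C1CC1`

C5-C1 forms, C5-C6 breaks and C1-N2 breaks in the same step, so one bond is made and two are lost, and the methylene carbon C5 changes its partner from C6 to C1. The whole change, with labels on the reacting atoms, is `O=[C:6]([CH:1]=[N+:2]=[N-:4])[CH2:5]C1CC1>>[N:4]#[N:2].O=[C:6]=[CH:1][CH2:5]C1CC1`.

The reactant is `[N-:4]=[N+:2]=[CH:1][C:6](=O)[CH2:5]C1CC1`, a single open-chain carbonyl compound with a ring at one end of the chain and a diazo group at the other. Its central atom is the carbonyl carbon C6, which carries the oxygen and has two carbon neighbours, C1 and C5. C1 bears one hydrogen and is joined to N2, the central nitrogen of the diazo group. As drawn, N2 carries the formal positive charge and the terminal nitrogen N4 carries the formal negative charge. C5 bears two hydrogens and a cyclopropyl group. That group is a three-membered carbon ring, attached to the chain through one ring carbon, and none of its ring bonds is among those that change.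

Two products leave this one reactant. N2-N4 rises to a triple bond, and the two nitrogen atoms depart as `N#N`. C6-C1 rises to a double bond. The carbon product is the ketene `O=[C:6]=[CH:1][CH2:5]C1CC1`, in which C6 has the oxygen and C1 as its only neighbours. C1 keeps its hydrogen and now carries the methylene group. The cyclopropyl group stays on C5, so the ring stands one carbon away from C1 in the product. Neither product is drawn with a formal charge.

A card of this reaction's class is counted over 56 reactions that we have computed ourselves, each with a path that joins its two ends; each is, as drawn, a Wolff rearrangement; all of them start from a diazoketone in which a primary carbon shifts (Wolff). At ωB97M-V/def2-TZVP//B3LYP-D3(BJ)/def2-SVP in the gas phase, all energies are electronic; a barrier counts from the minimum at the reactant end of the path. Eight of ten barriers of the card lie between 33.0 kcal/mol and 36.1 kcal/mol; the median is 34.0 kcal/mol. Tried on its own members, each left out in turn, the median of the others misses the calculated barrier by 1.0 kcal/mol on the mean; 88% of these estimates lie within two kcal/mol. For this reaction the estimate, the median of the other members, is 34.0 kcal/mol. Computed for this reaction itself, the barrier is 33.2 kcal/mol. Among the card's barriers this one lies inside the span that holds eight of ten. The estimate came out 0.8 kcal/mol too high, a miss about as large as the card's mean error of 1.0 kcal/mol. At the saddle point, C5-C1: between 2.20 Å and 2.24 Å in eight of ten of the card's reactions, 2.22 Å by the card's estimate, 2.24 Å in the calculation; C5-C6: between 1.59 Å and 1.64 Å in eight of ten of the card's reactions, 1.60 Å by the card's estimate, 1.60 Å in the calculation; C1-N2: between 2.11 Å and 2.23 Å in eight of ten of the card's reactions, 2.19 Å by the card's estimate, 2.15 Å in the calculation. Judged by how far the bond changes have come, the transition state is early.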